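Look at the drawing with me: `[cH:11]1[cH:3][cH:6][n:2][n:4][cH:1]1.CC(=O)O[CH:7]=[CH2:5]>>CC(=O)O[C@H:7]1[C@@H:1]2[CH:11]=[CH:3][C@@H:6]([N:2]=[N:4]2)[CH2:5]1`. Which groups sit on the reacting atoms? C1 and C6 of the ring `[cH:11]1[cH:3][cH:6][n:2][n:4][cH:1]1` each carry a hydrogen and stand next to N4 and N2. In the alkene `[CH2:5]=[CH:7]OC(C)=O`, C5 is a methylene end and C7 carries an acetoxy group, bonded through its oxygen. Two bonds form, C6-C5 and C1-C7. What changes in the second case? One group, on C7, an atom that gains a bond: the partner is now `[CH2:5]=[CH:7]Cc1ccccc1`, where C7 carries a benzyl group, a methylene with a phenyl ring on it.

What might you expect from that alone? The forecaster reasoned that the barrier would hang on how well the filled orbital of the alkene met the empty orbital of the ring. It reasoned that the oxygen lone pair on C7 would push density into the double bond. The forecaster thought the benzyl member would behave like a plain alkyl alkene, with the phenyl ring cut off by the saturated carbon. The forecaster expected the acetoxy member to have the lower barrier, by a gap it estimated in advance.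

The level here is ωB97M-V/def2-TZVP//B3LYP-D3(BJ)/def2-SVP in the gas phase and the kind of energy electronic energy, save where another is named; a barrier is measured from the separated molecules. The blind forecast that the acetoxy member would have the lower barrier does not hold: the barrier in electronic energy above the separated molecules at ωB97M-V/def2-TZVP//B3LYP-D3(BJ)/def2-SVP in the gas phase for the acetoxy member, 26.5 kcal/mol, is higher than that for the benzyl member, 24.6 kcal/mol. As for the size of the gap, the blind forecast of 3.0 kcal/mol for the gap by which the acetoxy member would lie below the other, both barriers taken in electronic energy above the separated molecules at ωB97M-V/def2-TZVP//B3LYP-D3(BJ)/def2-SVP in the gas phase, came out 4.9 kcal/mol too large. Where does that leave the two barriers? The barrier in electronic energy above the separated molecules at ωB97M-V/def2-TZVP//B3LYP-D3(BJ)/def2-SVP in the gas phase of the benzyl member lies 1.9 kcal/mol below that of the acetoxy member.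

Now go to the transition states. Start at C7, where the group stands. The new bond at that carbon is C1-C7. By bond order is meant the Wiberg bond order in the IAO basis, at B3LYP-D3(BJ)/def2-SVP. The two members are about the same in the C1-C7 distance, the share of its change in bond order that C6-C5 has made and the share of its change in bond order that C1-C7 has made, all at the transition state.

And at the other end of the alkene, the new bond C6-C5? C6-C5 at the transition state of the benzyl member, 2.08 Å, is longer than that bond at the transition state of the acetoxy member, 2.02 Å. How do the two distances compare within each member? In the computed structures, C6-C5 at the transition state of the acetoxy member, 2.02 Å, is shorter than C1-C7, 2.20 Å. Likewise, C1-C7 at the transition state of the benzyl member, 2.18 Å, is longer than C6-C5, 2.08 Å. Where does each sit along its path? The transition state is central in both members.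

Where does the step end? The reaction energy in electronic energy between the separate, relaxed molecules of the two sides at ωB97M-V/def2-TZVP//B3LYP-D3(BJ)/def2-SVP in the gas phase for the acetoxy member, -13.7 kcal/mol, and that for the benzyl member, -14.3 kcal/mol, are about the same. Finally, put the two barriers beside each other again: the barrier in electronic energy above the separated molecules at B3LYP-D3(BJ)/def2-SVP in the gas phase for the acetoxy member, 23.5 kcal/mol, is higher than that for the benzyl member, 21.0 kcal/mol.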